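Notes to self on one step. The forecaster could see the structures, the two bonds that change, the level and the medium, and it could see no number from the calculation.

The reaction as drawn: `c1c(C(=O)c2ccc3c(c(C=O)cn3C)c2)cc(n[c:4]1[Cl:9])SC.[n-:8]1cccc1>>c1cc2n(cc(c2cc1C(c1cc(SC)n[c:4](c1)-[n:8]1cccc1)=O)C=O)C.[Cl-:9]`.

As drawn, the step is an attack by an anionic nucleophile at a halogen-bearing aromatic carbon.

Reading the drawing: the substrate has a six-membered ring with one ring nitrogen, and C4 carries Cl9 and sits right beside that nitrogen. The same ring bears a methylthio group and a ketone, and the ketone links it to a fused bicyclic unit with an aldehyde group. The pyrrolide is a five-membered ring, and as drawn N8 carries its negative charge. C4-N8 forms and C4-Cl9 breaks, which leaves chloride as the second product.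

The forecaster reasoned that the ring nitrogen next to C4 would be the main activator. The forecaster judged that the aroyl group meta to C4 could help only through its inductive pull. The forecaster assumed that a delocalised and weakly basic nitrogen anion would be a weak nucleophile. It reasoned that this anion would need to come close before the ring accepted charge. C4-N8 should be short at the saddle point, and C4-Cl9 should be clearly stretched but unbroken. The barrier should be lowered by the ring nitrogen, and it should be raised by the stable anion and by the ketone's lack of help.

Now the calculation.

Geometries and energies rest on OrbMol v2, which is a neural network potential.

Gas-phase electronic energy is meant, measured from the partners' complex.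

The step comes with a barrier of 8.6 kcal/mol. The blind guess of 14.0 kcal/mol for the barrier ended up 5.4 kcal/mol too high. For the step as a whole, the computation finds a reaction energy that comes to -47.3 kcal/mol between the path's two minima, the products staying together as one complex. The start is one located arrangement of the partners, in one conformer, which need not be the lowest.

Next, the geometry of the saddle point. GFN2-xTB supplied charges and Wiberg bond orders. The optimised structure there carries a C4-N8 bond order of 0.30 at the saddle and a C4-Cl9 bond order of 0.92.

Now the distances, taking the new bond to N8 and then the bond to chlorine. The product shows C4-N8 measuring 1.41 Å at the end of the path. The saddle point has C4-N8 at 2.10 Å in the transition state. The forecast of 1.85 Å for C4-N8 was 0.25 Å too short.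

On the chlorine side, the reactant has C4-Cl9 measuring 1.75 Å at the path's reactant end. The saddle point has a C4-Cl9 separation of 1.77 Å in the transition structure. The guess of 2.02 Å for C4-Cl9 came out 0.25 Å too long. The potential was fitted to ωB97M-V in def2-TZVPD. A fit to DFT on like steps lowered the energy of the saddle point by three tenths of a kcal/mol.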